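Read from the drawing `C[Si](C)(C)O[C:8]1=[CH:5][CH2:1]C[CH2:3]1>>C[Si](C)(C)O[C:8]1=[CH:3]C[CH:1]=[CH:5]1.[H][H]`, a trimethylsilyloxy group sits on ring carbon C8, which is bonded to the reacting carbon C3, while the other reacting carbon, C1, is bonded to ring carbon C5. As drawn, from left to right, this step is a loss of dihydrogen from a five-membered ring (a 1,4-elimination across the ring). On the left stands one molecule, a cyclopentene ring with its double bond between C8 and C5. Its five ring atoms are C8, C5, C1, an unlabelled methylene carbon and C3. An oxygen atom joins C8 to the silicon atom of the group, and that silicon atom carries three methyl groups. C1 and C3 are both ring methylene carbons, and the unlabelled methylene carbon is bonded to each of them. C1 bears H1 and one further hydrogen; C3 bears H3 and one further hydrogen. On the right stand two molecules: a cyclopentadiene ring carrying the trimethylsilyloxy group on C8, and dihydrogen, made up of H1 and H3. The new bond is H1-H3. The bonds H1-C1 and C3-H3 are lost, and C1 and C3 each end with one hydrogen. C1-C5 rises to a double bond, C8-C3 rises to a double bond, and C5-C8 drops to a single bond. Both levels are run on one set of geometries, from B3LYP-D3(BJ)/def2-SVP; all energies are electronic energies in the gas phase; each reaction energy is taken between the separate, relaxed molecules of the two sides. This step's reaction energy is 31.9 kcal/mol at B3LYP/def2-SVP and 33.3 kcal/mol at B3LYP-D3(BJ)/def2-SVP, a shift of +1.4 kcal/mol. Over 210 counted steps of this class, the same change of level shifts the reaction energy by +1.7 kcal/mol in the median, by +1.4 kcal/mol to +2.1 kcal/mol in eight of ten; this step is among those counted and lies at the lower end of that span. With a further step of this class in hand, add 1.7 kcal/mol to its reaction energy at B3LYP/def2-SVP to estimate the one at B3LYP-D3(BJ)/def2-SVP, allowing 0.4 kcal/mol, as far as that span reaches from the median; the margin is on the shift between the two levels alone, not on how accurate either level is. Applied to this step, the rule turns 31.9 kcal/mol into 33.6 kcal/mol (plus 1.7 kcal/mol); the value computed at B3LYP-D3(BJ)/def2-SVP is 33.3 kcal/mol, a gap of 0.3 kcal/mol, inside the margin.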